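In `COC(=O)[C:1](C)=[N+:7]=[N-:6].CC(=O)OCC[C:4]#[CH:8]>>COC(=O)[C@:1]1(C)[N:7]=[N:6][CH:8]=[C:4]1CCOC(C)=O`, the diazo compound carries its diazo unit on C1, and C1 also bears a methyl group and a methyl ester group. In the alkyne, the triple bond C4-C8 stands at the end of the chain: C8 bears a hydrogen atom, and C4 bears a two-carbon chain that ends in an acetate group. As drawn, from left to right, this step is a 1,3-dipolar cycloaddition of a diazo compound to an alkyne. The drawing requires two new bonds, C1-C4 and N6-C8. C1-N7 drops to a single bond and C4-C8 drops to a double bond. A ring of five atoms closes in the product, made up of C1, N7, N6, C8 and C4. C1 keeps its methyl and ester groups there, C4 keeps its chain, and C8 keeps its hydrogen atom.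

The saddle point and the minima on both sides were optimised at B3LYP-D3(BJ)/def2-SVP in the gas phase. At the saddle point the reacting atoms form a ring of five atoms, with the carbonyl group on C1 s-trans. How high does this saddle point lie above the separated molecules at each level, and how far apart do the levels place it? What reaction energy does each level give? Unless the sentence names something else, read every energy as electronic energy at B3LYP-D3(BJ)/def2-SVP in the gas phase and every barrier as measured from the separated molecules.

For the level of the optimisation itself, the calculation gives a barrier of 12.0 kcal/mol at B3LYP-D3(BJ)/def2-SVP in the gas phase, in electronic energy, above the separated molecules. A single point on the optimised structures yields a barrier of 16.7 kcal/mol at B3LYP-D3(BJ)/def2-TZVP//B3LYP-D3(BJ)/def2-SVP in the gas phase, in electronic energy, above the separated molecules. The next single point brings a barrier of 20.1 kcal/mol at M06-2X/def2-TZVP//B3LYP-D3(BJ)/def2-SVP in the gas phase, in electronic energy, above the separated molecules.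

For the step as a whole, the optimisation level assigns a reaction energy of -49.9 kcal/mol at B3LYP-D3(BJ)/def2-SVP in the gas phase, in electronic energy, between the separate, relaxed molecules of the two sides. The first single point on the optimised minima yields a reaction energy of -41.8 kcal/mol at B3LYP-D3(BJ)/def2-TZVP//B3LYP-D3(BJ)/def2-SVP in the gas phase, in electronic energy, between the separate, relaxed molecules of the two sides. The second brings a reaction energy of -45.6 kcal/mol at M06-2X/def2-TZVP//B3LYP-D3(BJ)/def2-SVP in the gas phase, in electronic energy, between the separate, relaxed molecules of the two sides.

The shifts of the barrier come next, in the same order of levels. From B3LYP-D3(BJ)/def2-SVP to B3LYP-D3(BJ)/def2-TZVP//B3LYP-D3(BJ)/def2-SVP the barrier, counted from the separated molecules, rises by 4.7 kcal/mol; both barriers are in electronic energy in the gas phase. For the second single point, from B3LYP-D3(BJ)/def2-SVP to M06-2X/def2-TZVP//B3LYP-D3(BJ)/def2-SVP the barrier, counted from the separated molecules, rises by 8.1 kcal/mol; both barriers are in electronic energy in the gas phase.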